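`C[C:3](=[C:1]=[O:4])[CH2:7]O.O=[C:5]=[NH:6]`

Which bonds have to be made and broken here? C1-C5 is a new bond and N6-H7 is a new bond, while C7-H7 breaks. Look at the two molecules, `C[C:3](=[C:1]=[O:4])[CH2:7]O` and `[NH:6]=[C:5]=O`. In the first, C3 carries the methyl group and C7 carries the hydroxyl group, and H7 sits on C7. H7 has to travel from C7 to N6, and C1 has to take up C5. What else changes in the drawing? C1-C3 drops to a single bond, C3-C7 rises to a double bond, and C5-N6 drops to a single bond. The result is `C/C(=C\O)C(=O)C(N)=O`.

At the saddle point, six of the seven named atoms form a ring, and a bond that changes only in its computed order, C1-O4, lies outside it. That saddle point and the minima on both sides were optimised at B3LYP-D3(BJ)/def2-SVP, and every other level here is a single point on those geometries. So two questions are open. How high is the barrier at the level of the geometries? And what do the other levels give?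

Keep one convention in mind: unless something else is named, an energy here is an electronic energy at B3LYP-D3(BJ)/def2-SVP in the gas phase, and a barrier is counted from the separated molecules. The level of the geometries yields a barrier in electronic energy above the separated molecules at B3LYP-D3(BJ)/def2-SVP in the gas phase that comes to 43.5 kcal/mol. Next comes a barrier in electronic energy above the separated molecules at B3LYP/def2-SVP//B3LYP-D3(BJ)/def2-SVP in the gas phase that comes to 48.6 kcal/mol. The remaining level brings a barrier in electronic energy above the separated molecules at M06-2X/def2-TZVP//B3LYP-D3(BJ)/def2-SVP in the gas phase that comes to 54.6 kcal/mol.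

Now take the same levels in the same order, and ask how each one stands against the level of the geometries. At B3LYP-D3(BJ)/def2-SVP, in electronic energy, the D3(BJ) dispersion term lowers the barrier, counted from the separated molecules, by 5.0 kcal/mol. Last, going from B3LYP-D3(BJ)/def2-SVP to M06-2X/def2-TZVP//B3LYP-D3(BJ)/def2-SVP, in electronic energy in the gas phase, raises the barrier, counted from the separated molecules, by 11.1 kcal/mol.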